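`C[C@H:1]1[CH:6]=[C:3](c2ccco2)[CH2:9][S:4]1(=O)=O`

A: The bonds to name are C1-S4 and C9-S4 in `C[C@H:1]1[CH:6]=[C:3](c2ccco2)[CH2:9][S:4]1(=O)=O>>C/[CH:1]=[CH:6]/[C:3](c1ccco1)=[CH2:9].O=[S:4]=O`. Both break, and S4 leaves with its two oxygens as `O=S=O`.

B: Does any new bond form between atoms that were apart?

A: None does. The remaining changes lie along the chain of C1, C6, C3 and C9. C1-C6 rises to a double bond, C3-C9 rises to a double bond, and C6-C3 drops to a single bond. The five-membered ring of S4, C1, C6, C3 and C9 opens, the methyl group stays on C1, the furan ring stays on C3, and what remains is `C=C(/C=C/C)c1ccco1`. The step drawn here, read from left to right, is a cheletropic loss of sulfur dioxide from a 3-sulfolene to a diene.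

B: Where do the structures for the calculation come from?

A: The saddle point and the minima on both sides were optimised at B3LYP-D3(BJ)/def2-SVP. Every other level is a single point on those structures.

B: Then the open questions are these. How high is the saddle point at each level? What energy separates the two sides at each level? And how large is each shift against the level of the structures?

A: Take the barrier, and fix the convention: unless something else is named, an energy here is an electronic energy at B3LYP-D3(BJ)/def2-SVP in the gas phase, and a barrier is counted from the reactant at its lowest located minimum. For this step the calculation finds a 19.6 kcal/mol barrier in electronic energy above the reactant at its lowest located minimum at B3LYP-D3(BJ)/def2-SVP in the gas phase.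

B: And with the basis set changed?

A: That single point brings a 23.3 kcal/mol barrier in electronic energy above the reactant at its lowest located minimum at B3LYP-D3(BJ)/def2-TZVP//B3LYP-D3(BJ)/def2-SVP in the gas phase.

B: Now the remaining levels, one after another.

A: The next single point brings a 26.4 kcal/mol barrier in electronic energy above the reactant at its lowest located minimum at PBE0-D3(BJ)/def2-SVP//B3LYP-D3(BJ)/def2-SVP in the gas phase. Then comes a 31.2 kcal/mol barrier in electronic energy above the reactant at its lowest located minimum at M06-2X/def2-TZVP//B3LYP-D3(BJ)/def2-SVP in the gas phase. The series closes with a 28.2 kcal/mol barrier in electronic energy above the reactant at its lowest located minimum at ωB97X-D/6-311+G(d,p)//B3LYP-D3(BJ)/def2-SVP in the gas phase.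

B: Now the reaction energies, in the same order.

A: For the step as drawn the calculation puts a 12.0 kcal/mol reaction energy in electronic energy between the separate, relaxed molecules of the two sides at B3LYP-D3(BJ)/def2-SVP in the gas phase. With the basis set changed, the figure is a 16.0 kcal/mol reaction energy in electronic energy between the separate, relaxed molecules of the two sides at B3LYP-D3(BJ)/def2-TZVP//B3LYP-D3(BJ)/def2-SVP in the gas phase. Next comes a 23.2 kcal/mol reaction energy in electronic energy between the separate, relaxed molecules of the two sides at PBE0-D3(BJ)/def2-SVP//B3LYP-D3(BJ)/def2-SVP in the gas phase. Then comes a 19.6 kcal/mol reaction energy in electronic energy between the separate, relaxed molecules of the two sides at M06-2X/def2-TZVP//B3LYP-D3(BJ)/def2-SVP in the gas phase. The series closes with a 15.5 kcal/mol reaction energy in electronic energy between the separate, relaxed molecules of the two sides at ωB97X-D/6-311+G(d,p)//B3LYP-D3(BJ)/def2-SVP in the gas phase.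

B: Back to the saddle point. How large is each shift in the barrier?

A: Going from B3LYP-D3(BJ)/def2-SVP to B3LYP-D3(BJ)/def2-TZVP//B3LYP-D3(BJ)/def2-SVP, in electronic energy in the gas phase, raises the barrier, counted from the reactant at its lowest located minimum, by 3.7 kcal/mol. Next, going from B3LYP-D3(BJ)/def2-SVP to PBE0-D3(BJ)/def2-SVP//B3LYP-D3(BJ)/def2-SVP, in electronic energy in the gas phase, raises the barrier, counted from the reactant at its lowest located minimum, by 6.8 kcal/mol.

B: And the two remaining single points?

A: For the third, going from B3LYP-D3(BJ)/def2-SVP to M06-2X/def2-TZVP//B3LYP-D3(BJ)/def2-SVP, in electronic energy in the gas phase, raises the barrier, counted from the reactant at its lowest located minimum, by 11.6 kcal/mol. For the fourth, going from B3LYP-D3(BJ)/def2-SVP to ωB97X-D/6-311+G(d,p)//B3LYP-D3(BJ)/def2-SVP, in electronic energy in the gas phase, raises the barrier, counted from the reactant at its lowest located minimum, by 8.7 kcal/mol.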